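`Cl[C:3]#[N+:2][O-:6].FC(F)(F)[N:4]=[CH2:5]`

I start with the ring of five reacting atoms in which the bonds change: C3, N2, O6, C5 and N4. Here is the step: `Cl[C:3]#[N+:2][O-:6].FC(F)(F)[N:4]=[CH2:5]>>FC(F)(F)[N:4]1[C:3](Cl)=[N:2][O:6][CH2:5]1`. Three of those atoms come from `[O-:6][N+:2]#[C:3]Cl`, where chlorine stands on C3, N2 carries the positive charge and O6 the negative one. The other two come from `[CH2:5]=[N:4]C(F)(F)F`, where the trifluoromethyl group stands on N4 and C5 is a methylene end. Two bonds form, C3-N4 and O6-C5. N4-C5 drops to a single bond. In `FC(F)(F)[N:4]1[CH2:5][O:6][N:2]=[C:3]1Cl` I count five ring atoms, with a double bond between C3 and N2.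

The step drawn here, read from left to right, is a 1,3-dipolar cycloaddition of a nitrile oxide to an imine.

Now I put my questions. How high is the barrier of this one saddle point? What happens to that number when I change the kind of energy? What happens when I keep the structures and change the level? And what does the medium do?

I fix my reference first. Barriers are counted from the separated molecules; unless something else is named they are given in electronic energy, in the gas phase, at ωB97M-V/def2-TZVP//B3LYP-D3(BJ)/def2-SVP. For the bare electronic energy, the calculation gives a 7.0 kcal/mol barrier in electronic energy above the separated molecules at ωB97M-V/def2-TZVP//B3LYP-D3(BJ)/def2-SVP in the gas phase.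

Now I walk through the kinds of energy, one at a time. Zero-point energy comes first, and I get a 7.9 kcal/mol barrier in electronic energy with zero-point energy above the separated molecules at ωB97M-V/def2-TZVP//B3LYP-D3(BJ)/def2-SVP in the gas phase. Enthalpy is next, and I note a 6.9 kcal/mol barrier in enthalpy above the separated molecules at ωB97M-V/def2-TZVP//B3LYP-D3(BJ)/def2-SVP in the gas phase. Then free energy. With harmonic modes, I reach a 21.2 kcal/mol barrier in free energy (harmonic, 1 atm) above the separated molecules at ωB97M-V/def2-TZVP//B3LYP-D3(BJ)/def2-SVP in the gas phase. Another treatment of the low modes leaves me with a 20.5 kcal/mol barrier in free energy (low modes after Grimme, 1 atm) above the separated molecules at ωB97M-V/def2-TZVP//B3LYP-D3(BJ)/def2-SVP in the gas phase.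

For a dissolved species, the standard state of a free energy is the fixed concentration at which that free energy is counted. I switch the standard state now. The harmonic free energy becomes a 19.3 kcal/mol barrier in free energy (harmonic, 1 M) above the separated molecules at ωB97M-V/def2-TZVP//B3LYP-D3(BJ)/def2-SVP in the gas phase. The final free energy is an 18.6 kcal/mol barrier in free energy (low modes after Grimme, 1 M) above the separated molecules at ωB97M-V/def2-TZVP//B3LYP-D3(BJ)/def2-SVP in the gas phase.

Now I hold the geometries still and change the level alone. Keeping the structures of the saddle point and of the minima on both sides as B3LYP-D3(BJ)/def2-SVP gave them, the barrier in electronic energy above the separated molecules in the gas phase is 3.6 kcal/mol at B3LYP-D3(BJ)/def2-SVP, 7.5 kcal/mol at M06-2X/6-311+G(d,p), 4.0 kcal/mol at PBE0-D3(BJ)/def2-SVP, 7.4 kcal/mol at ωB97X-D/def2-SVP and 7.0 kcal/mol at ωB97M-V/def2-TZVP. I take the shifts one by one, counting from the level that made the geometries. In electronic energy in the gas phase, the change from B3LYP-D3(BJ)/def2-SVP to M06-2X/6-311+G(d,p)//B3LYP-D3(BJ)/def2-SVP raises the barrier, counted from the separated molecules, by 3.9 kcal/mol. In electronic energy in the gas phase, the change from B3LYP-D3(BJ)/def2-SVP to PBE0-D3(BJ)/def2-SVP//B3LYP-D3(BJ)/def2-SVP moves the barrier, counted from the separated molecules, by 0.4 kcal/mol, which counts as about the same. In electronic energy in the gas phase, the change from B3LYP-D3(BJ)/def2-SVP to ωB97X-D/def2-SVP//B3LYP-D3(BJ)/def2-SVP raises the barrier, counted from the separated molecules, by 3.8 kcal/mol.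

The medium is my last question, and I answer it model by model. Going from the gas phase to a conductor-like polarizable continuum model of acetonitrile at B3LYP-D3(BJ)/def2-SVP, in electronic energy, raises the barrier, counted from the separated molecules, by 2.9 kcal/mol. With the other model of that solvent, going from the gas phase to the SMD (solvation model based on density) continuum model of acetonitrile at B3LYP-D3(BJ)/def2-SVP, in electronic energy, raises the barrier, counted from the separated molecules, by 1.6 kcal/mol. Then the second solvent: going from the gas phase to a conductor-like polarizable continuum model of toluene at B3LYP-D3(BJ)/def2-SVP, in electronic energy, raises the barrier, counted from the separated molecules, by 1.5 kcal/mol. Its other model remains: going from the gas phase to the SMD (solvation model based on density) continuum model of toluene at B3LYP-D3(BJ)/def2-SVP, in electronic energy, moves the barrier, counted from the separated molecules, by 0.6 kcal/mol, which counts as about the same.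

I close on where the step leads. The step shows a reaction energy of -38.7 kcal/mol in electronic energy between the minima at the two ends of the path at B3LYP-D3(BJ)/def2-SVP in the gas phase. The step reaches a reaction energy of -45.5 kcal/mol in electronic energy between the minima at the two ends of the path at ωB97M-V/def2-TZVP//B3LYP-D3(BJ)/def2-SVP in the gas phase.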